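What sits on the reacting atoms in `CC(C)(C)[S@@:2](=[O:4])[S:9][CH2:7]c1ccc(Cl)cc1>>CC(C)(C)[S:2][OH:4].Clc1ccc([CH:7]=[S:9])cc1`? A tert-butyl group stands on S2, which also carries O4 and S9. C7 is joined to S9 and carries H7 and a para-chlorophenyl ring. The H7-O4 bond forms, while H7-C7 and S9-S2 break. C7-S9 rises to a double bond, and S2-O4 drops to a single bond. At the transition state the reacting atoms form a ring of five atoms. As drawn, from left to right, this step is a syn elimination of a thiosulfinate over five centres, giving a thiocarbonyl compound and a sulfenic acid.

What should one expect from these structures alone? The forecaster reasoned that the weak sulfur-sulfur bond would cost little to stretch. The forecaster argued that the benzylic hydrogen and conjugation with the para-chlorophenyl ring should ease the way to the new carbon-sulfur double bond. O4 should serve as a good internal base, and the five-membered arrangement should be within easy reach. The forecaster judged that these features should make the climb fairly easy. The forecaster expected the step to be uphill in electronic energy. A strong benzylic carbon-hydrogen bond and the sulfur-sulfur bond would be sacrificed, while an oxygen-hydrogen bond and a relatively weak carbon-sulfur pi bond would be gained. Aryl conjugation should help, but the forecaster judged that the balance would stay on the costly side.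

A number needs its terms: unless the sentence names something else, read every energy as electronic energy at ωB97M-V/def2-TZVP on geometries from B3LYP-D3(BJ)/def2-SVP in the gas phase and every barrier as measured from the reactant at its lowest located minimum. How high is the climb, then? The calculation gives a barrier of 24.5 kcal/mol in electronic energy above the reactant at its lowest located minimum at ωB97M-V/def2-TZVP//B3LYP-D3(BJ)/def2-SVP in the gas phase. The blind forecast of 27.0 kcal/mol for the barrier in electronic energy above the reactant at its lowest located minimum at ωB97M-V/def2-TZVP//B3LYP-D3(BJ)/def2-SVP in the gas phase was 2.5 kcal/mol too high.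

What does that bare electronic energy leave out? Zero-point energy comes in next, with a barrier of 21.0 kcal/mol in electronic energy with zero-point energy above the reactant at its lowest located minimum at ωB97M-V/def2-TZVP//B3LYP-D3(BJ)/def2-SVP in the gas phase. Enthalpy brings a barrier of 20.7 kcal/mol in enthalpy above the reactant at its lowest located minimum at ωB97M-V/def2-TZVP//B3LYP-D3(BJ)/def2-SVP in the gas phase. The free energy of activation is the free energy of the saddle point minus that of the reactant. The harmonic treatment gives a barrier of 21.4 kcal/mol in free energy (harmonic, 1 atm) above the reactant at its lowest located minimum at ωB97M-V/def2-TZVP//B3LYP-D3(BJ)/def2-SVP in the gas phase. Does the handling of the low modes matter? Their treatment after Grimme gives a barrier of 21.3 kcal/mol in free energy (low modes after Grimme, 1 atm) above the reactant at its lowest located minimum at ωB97M-V/def2-TZVP//B3LYP-D3(BJ)/def2-SVP in the gas phase. And the standard state? The other choice gives a barrier of 21.4 kcal/mol in free energy (harmonic, 1 M) above the reactant at its lowest located minimum at ωB97M-V/def2-TZVP//B3LYP-D3(BJ)/def2-SVP in the gas phase, and with the Grimme treatment a barrier of 21.3 kcal/mol in free energy (low modes after Grimme, 1 M) above the reactant at its lowest located minimum at ωB97M-V/def2-TZVP//B3LYP-D3(BJ)/def2-SVP in the gas phase.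

What happens when the method changes and the geometries stay? Level after level on the same structures (the saddle point and the minima on both sides, from B3LYP-D3(BJ)/def2-SVP), the barrier in electronic energy above the reactant at its lowest located minimum in the gas phase reads 14.7 kcal/mol at B3LYP-D3(BJ)/def2-SVP, 18.9 kcal/mol at B3LYP-D3(BJ)/6-31G(d), 19.5 kcal/mol at M06-2X/6-31G(d), 20.8 kcal/mol at PBE0-D3(BJ)/def2-TZVP and 24.5 kcal/mol at ωB97M-V/def2-TZVP. Each shift deserves its own look. Set against B3LYP-D3(BJ)/def2-SVP, B3LYP-D3(BJ)/6-31G(d)//B3LYP-D3(BJ)/def2-SVP raises the barrier, counted from the reactant at its lowest located minimum, by 4.2 kcal/mol; both barriers are in electronic energy in the gas phase. Next, set against B3LYP-D3(BJ)/def2-SVP, M06-2X/6-31G(d)//B3LYP-D3(BJ)/def2-SVP raises the barrier, counted from the reactant at its lowest located minimum, by 4.8 kcal/mol; both barriers are in electronic energy in the gas phase. Then, set against B3LYP-D3(BJ)/def2-SVP, PBE0-D3(BJ)/def2-TZVP//B3LYP-D3(BJ)/def2-SVP raises the barrier, counted from the reactant at its lowest located minimum, by 6.1 kcal/mol; both barriers are in electronic energy in the gas phase.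

Where does the step lead? The path ends at a 14.5 kcal/mol reaction energy in electronic energy between the minima at the two ends of the path at ωB97M-V/def2-TZVP//B3LYP-D3(BJ)/def2-SVP in the gas phase. The geometry's own method shows a 4.9 kcal/mol reaction energy in electronic energy between the minima at the two ends of the path at B3LYP-D3(BJ)/def2-SVP in the gas phase. The separated products show an 18.1 kcal/mol reaction energy in electronic energy between the separate, relaxed molecules of the two sides at ωB97M-V/def2-TZVP//B3LYP-D3(BJ)/def2-SVP in the gas phase. The blind forecast of 12.0 kcal/mol for the reaction energy in electronic energy between the separate, relaxed molecules of the two sides at ωB97M-V/def2-TZVP//B3LYP-D3(BJ)/def2-SVP in the gas phase was 6.1 kcal/mol too low.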